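In `[CH:6](=[N:4]\c1ccc(cc1)F)/c1c(sc2ccccc21)-c1c(Cl)cccc1.O=[C:9]([OH:8])[C@@H]1CCC[N:5]1/[CH:7]=[CH:10]\C>>C1C[C@H](/[N+:5](C1)=[CH:7]\[C@H:10]([C@@H:6](c1c2ccccc2sc1-c1ccccc1Cl)[NH:4]c1ccc(F)cc1)C)[C:9](=O)[O-:8]`, the imine carbon C6 carries one hydrogen and a benzothiophene ring, and the ring carbon next to the point of attachment bears an ortho-chlorophenyl group. The imine nitrogen N4 carries a para-fluorophenyl group. In the propanal proline enamine, C10 carries a methyl group and C7 is bonded to the ring nitrogen N5. The ring carbon next to N5 bears the carboxylic acid, with C9, O8 and H8.

What happens here is an addition of a proline enamine to an imine.

As drawn, C6-C10 forms as a new bond, N4-H8 forms and H8-O8 breaks. C7-C10 becomes a single bond, N5-C7 turns into a double bond and N4-C6 turns into a single bond. The product carries a formal positive charge on N5 and a formal negative charge on O8.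

The forecaster reasoned that strong attraction between the reactants would place their pair below the separated molecules. The contact of the acid proton with the imine nitrogen and the large aromatic surface should supply that attraction. From that pair it expected a climb that would bring the transition state above the isolated molecules. It reasoned that charge separation would keep the saddle point from falling below them. For the reaction energy, the forecaster reasoned that trading a carbon-nitrogen pi bond and the enamine pi system for a carbon-carbon sigma bond would be favourable. The charged product was thought to cost energy. The forecaster argued that the carboxylate beside the iminium centre would relieve that cost, and that the step would be downhill on balance.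

How high the saddle point stands is the next question. Throughout, the scale is gas-phase electronic energy, from the separate molecules, if nothing else is said. The origin of the geometries and energies is OrbMol v2, a neural network potential.

The computation shows a 5.5 kcal/mol barrier, in electronic energy, above the isolated molecules. The blind forecast of 5.0 kcal/mol for the barrier in electronic energy above the isolated molecules turned out 0.5 kcal/mol too low. The path was traced from one initial conformer.

The kind of energy comes next. The treatment of low modes after Grimme places the entropy of each vibration between that of a harmonic oscillator and that of a free rotor, closer to the rotor the softer the vibration, while zero-point energy and enthalpy stay harmonic. Free energy (low modes treated after Grimme, 298 K, 1 atm) in place of electronic energy lifts the barrier counted from the isolated molecules by 17.6 kcal/mol: the same saddle point then carries a 23.1 kcal/mol barrier, in free energy, above the separated molecules.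

The zero of the count is a separate matter. The electronic barrier is 14.0 kcal/mol higher from the complex of both partners than from the isolated molecules. That other zero yields a 19.5 kcal/mol barrier, in electronic energy, above the partners' complex. With the same zero, the saddle point also shows a 21.4 kcal/mol barrier, in free energy, above the two partners' complex.

The step has a -9.7 kcal/mol reaction energy, in electronic energy, between the separate, relaxed molecules of the two sides. It also has a 4.4 kcal/mol reaction energy, in electronic energy, from the first minimum to the last (the zero here is the complex, not the isolated molecules). The blind guess of -12.0 kcal/mol for the reaction energy in electronic energy between the separate, relaxed molecules of the two sides ended up 2.3 kcal/mol too low. The potential was fitted to ωB97M-V with def2-TZVPD. A shift fitted to DFT on steps of this kind lowered the energy of the saddle point by three tenths of a kcal/mol.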